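`C[C:7](C)=[O+:5][O-:6].Fc1cccc(C[OH:8])c1>>C[C:7](C)([O:5][OH:6])[O:8]Cc1cccc(F)c1`

`C[C:7](C)=[O+:5][O-:6].FC(F)C[OH:8]>>C[C:7](C)([O:5][OH:6])[O:8]CC(F)F`

Taken from left to right as drawn, the one reaction is an addition of the O-H bond of a single water or alcohol molecule across a carbonyl oxide, computed in the gas phase and so is the other.

Both reactions start from the same carbonyl oxide, and the bonds change between the same named atoms. Reading the scheme as I would any other, I compare the two sides. On the left-hand side of each reaction stand two molecules. One is the carbonyl oxide, with two methyl groups on C7, a double bond from C7 to O5, a plus charge on O5 and a minus charge on O6. The other is an alcohol, with its hydroxyl oxygen O8 and hydroxyl hydrogen H8. On the right-hand side of each stands one molecule, in which C7 carries O5 and O8, and O6 carries the former H8. For the 3-fluorophenyl member and the difluoromethyl member alike, C7-O8 forms, O6-H8 forms and O8-H8 breaks. C7-O5 drops to a single bond, and the charges on O5 and O6 are gone. The one change of group lies in the alcohol. In the 3-fluorophenyl member, the methylene carbon on O8 bears a benzene ring with fluorine meta to that carbon. In the difluoromethyl member, the methylene carbon on O8 bears a carbon with two fluorines and a hydrogen. The methylene carbon stands between the changed group and O8, on both sides of each reaction, which puts the group two bonds from O8 and beyond the atoms whose bonds change.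

Only the level changes; the reaction energies stay electronic and in the gas phase; lower means further towards the negative; at 1.0 kcal/mol or less apart, two reaction energies are too close to call; either member's reaction energy is a difference between the separate, relaxed molecules of the two sides: right-hand side less left-hand side; reactants and products keep the structures optimised at B3LYP-D3(BJ)/def2-SVP, at whichever level their energy is computed.

The 3-fluorophenyl member's reaction energy at B3LYP-D3(BJ)/def2-SVP amounts to -44.0 kcal/mol, the difluoromethyl member's to -41.1 kcal/mol; the two differ by 2.9 kcal/mol, with the 3-fluorophenyl member the lower.

For the reaction energy at ωB97M-V/def2-TZVP the calculation returns -43.9 kcal/mol for the 3-fluorophenyl member and -40.8 kcal/mol for the difluoromethyl member: a difference of 3.1 kcal/mol, and the 3-fluorophenyl member lies lower.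

The difluoromethyl member's reaction energy less the 3-fluorophenyl member's equals the energy of an exchange on paper, in which the difluoromethyl member's reaction runs forwards and the 3-fluorophenyl member's backwards.

Between B3LYP-D3(BJ)/def2-SVP and ωB97M-V/def2-TZVP the shifts in reaction energy are +0.1 kcal/mol for the 3-fluorophenyl member, +0.3 kcal/mol for the difluoromethyl member; that takes the difference from +2.9 kcal/mol to +3.1 kcal/mol: a change of 0.2 kcal/mol.

In this class, where 132 pairs of 95 reactions are counted, by size, reaction energies shift by 1.4 kcal/mol in the median and differences change by 1.2 kcal/mol; eight in ten differences change by no more than 1.9 kcal/mol; 87 pairs can be ranked at B3LYP-D3(BJ)/def2-SVP, and at ωB97M-V/def2-TZVP the ranking is unchanged in 73, reversed in 1 and lost, as too close, in 13; this pair is part of that count.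

If a further pair from the class is to be judged, the difference at B3LYP-D3(BJ)/def2-SVP is kept as the estimate at ωB97M-V/def2-TZVP, with 1.9 kcal/mol either way covering eight cases out of ten; of the 87 ranked pairs the ranking survives in 73; for a single reaction energy the median shift is 1.4 kcal/mol, above the difference's 1.2 kcal/mol yet under two times that; agreement between the two settings is counted; the accuracy of either level is a separate matter.

This pair: a change of 0.2 kcal/mol in the difference, within the 1.9 kcal/mol that covers eight pairs in ten; the 3-fluorophenyl member stays the lower member, at B3LYP-D3(BJ)/def2-SVP and at ωB97M-V/def2-TZVP.

How often such an estimate holds was counted on some computed cases of the class; for further cases it may hold less often.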